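The acetyl member: `C[C:1](=[CH2:7])[C:3](C)=[O:8].C1C[CH:5]=[CH:9]1>>C[C:1]1=[C:3](C)[O:8][C@@H:5]2CC[C@@H:9]2[CH2:7]1`. The formyl member: `C[C:1](=[CH2:7])[CH:3]=[O:8].C1C[CH:5]=[CH:9]1>>C[C:1]1=[CH:3][O:8][C@@H:5]2CC[C@@H:9]2[CH2:7]1`. The two reactions shown share their class: either one, taken from left to right as drawn, is a hetero-Diels-Alder reaction of a heterodiene with an alkene.

Same in both: one molecule on the left-hand side is cyclobutene, `C1C[CH:5]=[CH:9]1`, and the bond changes between labelled atoms are identical, so I only note them once. The other left-hand molecule is an open chain O8, C3, C1, C7, with double bonds between C3 and O8 and between C1 and C7: `C[C:1](=[CH2:7])[C:3](C)=[O:8]` for the acetyl member, `C[C:1](=[CH2:7])[CH:3]=[O:8]` for the formyl member. On the right-hand side stands a single molecule, `C[C:1]1=[C:3](C)[O:8][C@@H:5]2CC[C@@H:9]2[CH2:7]1` for the acetyl member and `C[C:1]1=[CH:3][O:8][C@@H:5]2CC[C@@H:9]2[CH2:7]1` for the formyl member: a six-membered ring of O8, C3, C1, C7, C9 and C5, sharing C9-C5 with the four-membered ring of cyclobutene. Two bonds are new there: C7-C9 forms, and O8-C5 forms. C3-O8, C7-C1 and C9-C5 each drop to a single bond, and C1-C3 rises to a double bond.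

The changed group is the one on C1: an acetyl group in the acetyl member, a formyl group in the formyl member. Each holds C3 and O8. The difference is the remaining substituent on C3: a methyl group in the acetyl member, a hydrogen in the formyl member. It sits directly on C3, an atom whose bonds change, on both sides of the reaction; on the right-hand side C3 is the ring atom between C1 and O8.

For both members the reaction energy is taken between the separate, relaxed molecules of the two sides, right-hand side less left-hand side; reactants and products keep their gas-phase structures, and the solvent model is applied to these in a single-point calculation; which member has the lower, that is the more negative, reaction energy is said only for differences above 1.0 kcal/mol; the four reaction energies are electronic energies, computed at B3LYP-D3(BJ)/def2-SVP. Taken in the gas phase, the reaction energy is -33.1 kcal/mol in the acetyl member's case and -34.8 kcal/mol in the formyl member's: the formyl member is lower in reaction energy by 1.7 kcal/mol. In a conductor-like polarizable continuum model of acetonitrile the reaction energy of the acetyl member is -30.2 kcal/mol and that of the formyl member -32.4 kcal/mol: a difference of 2.2 kcal/mol, and the formyl member lies lower. On paper, the formyl member's reaction forwards and the acetyl member's backwards add up to an exchange, whose energy is the formyl member's reaction energy less the acetyl member's. The shifts from the gas phase to the conductor-like model of acetonitrile are +2.9 kcal/mol (the acetyl member) and +2.4 kcal/mol (the formyl member); with its sign, the difference is -1.7 kcal/mol before and -2.2 kcal/mol after the change, 0.5 kcal/mol apart. Within the class (112 counted pairs from 141 reactions), the median shift of a reaction energy is 2.4 kcal/mol in size, the median change of a difference 0.6 kcal/mol; eight in ten differences change by 1.3 kcal/mol or less; 76 pairs can be ranked in the gas phase, and in the conductor-like model of acetonitrile the ranking is unchanged in 73, reversed in none and lost, as too close, in 3; that count includes this pair. Looking ahead to the next pair of this class, the difference in the conductor-like model of acetonitrile can be put equal to the one in the gas phase, a rule that is off by 1.3 kcal/mol or less eight times out of ten; the ranking is kept in 73 of 76 ranked pairs; one reaction energy alone shifts by 2.4 kcal/mol in the median, at least double the 0.6 kcal/mol of a difference; whether the continuum model is right in itself, these counts do not say. For this pair the rule is off by 0.5 kcal/mol, a miss within the 1.3 kcal/mol that covers eight pairs in ten; the formyl member stays the lower member, in the gas phase and in the conductor-like model of acetonitrile.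

How often such an estimate holds was counted on some computed cases of the class; for further cases it may hold less often.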